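Start with the two molecules as drawn. `O=[C:5]=[CH:6]F` is a ketene: C5 is the central carbon, bonded to its oxygen and to C6, and C6 at the end carries one fluorine and one hydrogen. `CC(C)OC[CH:3]=[O:9]` is an aldehyde: C3 bears O9, one hydrogen and a methylene group, and that methylene leads through an ether oxygen to an isopropyl group. The fluorine stands directly on a reacting atom. The ether oxygen stands one carbon away from C3.

Both routes make the same bonds. C6-C3 forms, C5-O9 forms, C6-C5 drops to a single bond and C3-O9 drops to a single bond. The result is a four-membered lactone ring. In that ring C5 keeps its outer oxygen as the lactone carbonyl, and O9 is the ring oxygen. C3 and C6 each end with four different neighbours. The fork lies in the relative configuration alone: the cis lactone `CC(C)OC[C@H]1OC(=O)[C@H]1F` through `O=[C:5]=[CH:6]F.CC(C)OC[CH:3]=[O:9]>>CC(C)OC[C@@H:3]1[C@H:6](F)[C:5](=O)[O:9]1`, or the trans lactone `CC(C)OC[C@H]1OC(=O)[C@@H]1F` through `O=[C:5]=[CH:6]F.CC(C)OC[CH:3]=[O:9]>>CC(C)OC[C@@H:3]1[C@@H:6](F)[C:5](=O)[O:9]1`. Compare the two drawings: the configuration at C6 differs, and C3 is drawn alike in both.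

Which of the two should have the lower barrier? The forecaster pictured the aldehyde carbon approaching the ketene end from the side. It reasoned that the fluorine and the alkoxymethyl group would meet only at the end of the path. The turn of the ketene end into the ring should then decide between the two. The forecaster reasoned that this twist would push the fluorine toward the alkoxymethyl group, onto the same side of the ring. The forecaster judged the small fluorine able to lie over the developing oxygens without much repulsion. It thought that the flexible side chain could turn its ether oxygen away. The forecaster argued that the trans arrangement would lose a favourable alignment of the ketene end with the developing bond. The forecaster expected that the cis lactone path would have the lower barrier.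

What follows is electronic energy at ωB97M-V/def2-TZVP on geometries from B3LYP-D3(BJ)/def2-SVP in the gas phase wherever nothing else is named, with each barrier counted from the separated molecules. The blind forecast that the cis lactone path would have the lower barrier does not hold: the barrier in electronic energy above the separated molecules at ωB97M-V/def2-TZVP//B3LYP-D3(BJ)/def2-SVP in the gas phase on the trans lactone path, 10.9 kcal/mol, and that on the cis lactone path, 11.0 kcal/mol, are about the same. In the calculation, the barrier in electronic energy above the separated molecules at ωB97M-V/def2-TZVP//B3LYP-D3(BJ)/def2-SVP in the gas phase of the cis lactone path and that of the trans lactone path lie 0.1 kcal/mol apart, which counts as about the same. The trans lactone path and the cis lactone path lie too close to name a winner.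

With the barriers in hand, the saddle points are next. The bond orders are of Wiberg's kind, in the IAO basis and the charges are IAO charges, at B3LYP-D3(BJ)/def2-SVP. Position on the path comes first: the transition state is early in both paths. On how far the changes have gone, the two paths are about the same in the mean share of their change in bond order that the two forming bonds have made, the charge on C5 and the charge on C3, all at the transition state.

What still sets the two structures apart? Start with the synchronicity. The synchronicity at the transition state of the trans lactone path, 0.74, is smaller than that at the transition state of the cis lactone path, 0.83. Then the aldehyde oxygen, the atom that goes into the ring. The charge on O9 at the transition state of the cis lactone path, -0.40 e, is more negative than that at the transition state of the trans lactone path, -0.35 e. Then the carbon bearing the fluorine. Here the structures have C6 with a charge of -0.05 e at the transition state of the trans lactone path, beside C6 with a charge of -0.03 e at the transition state of the cis lactone path.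

Now the finished rings. The trans lactone ends at a reaction energy of -47.5 kcal/mol in electronic energy between the separate, relaxed molecules of the two sides at ωB97M-V/def2-TZVP//B3LYP-D3(BJ)/def2-SVP in the gas phase on the trans lactone path. The cis lactone ends at a reaction energy of -46.5 kcal/mol in electronic energy between the separate, relaxed molecules of the two sides at ωB97M-V/def2-TZVP//B3LYP-D3(BJ)/def2-SVP in the gas phase on the cis lactone path.

One more look at the barriers. The barrier in electronic energy above the separated molecules at B3LYP-D3(BJ)/def2-SVP in the gas phase on the trans lactone path, 6.8 kcal/mol, and that on the cis lactone path, 6.9 kcal/mol, are about the same.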